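`COC(=O)[C:4]1=[C:8](c2ccccc2F)[N:7](C)[C:9](=[O:5])[C:2]1=[O:6]>>COC(=O)[C:4](/[C:8](c1ccccc1F)=[N:7]/C)=[C:2]=[O:6].[C-:9]#[O+:5]`

`CCC[C:8]1=[C:4](C(=O)OC)[C:2](=[O:6])[C:9](=[O:5])[N:7]1C>>CCC/[C:8]([C:4](C(=O)OC)=[C:2]=[O:6])=[N:7]\C.[C-:9]#[O+:5]`

Read from left to right, both reactions drawn here are of one class: each is a loss of carbon monoxide from a pyrrole-2,3-dione to an imidoylketene.

The single change between the two structures is the group on C8: the 2-fluorophenyl member carries a 2-fluorophenyl ring there, and the propyl member carries a propyl chain. The rest of the two reactants is drawn alike. Each reactant is a five-membered ring of one nitrogen and four carbons. Around this ring, C4 carries a methyl ester group and is double-bonded to C8; C8 is bonded to N7; N7 carries a methyl group and is bonded to C9; C9 is a carbonyl carbon bearing O5; C2 is a carbonyl carbon bearing O6, and it closes the ring to C4. In both members two bonds break, N7-C9 and C9-C2, and no new bond forms between atoms that were apart. Both breaking bonds end at C9, so this carbon leaves the ring with O5 as carbon monoxide. C4-C8 drops to a single bond, while N7-C8 and C2-C4 each rise to a double bond and C9-O5 rises to a triple bond. The varied group stands on neither end of a breaking bond: its carbon, C8, is bonded to N7, one end of N7-C9, so the group sits next to a reacting atom. Besides carbon monoxide, each member gives an open-chain imidoylketene, in which C2 is the ketene carbon between C4 and O6, C4 holds the ester group, and C8 holds the varied group and is double-bonded to N7, which holds its methyl group.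

The geometries come from B3LYP-D3(BJ)/def2-SVP for both kinds of energy, the harmonic frequencies from the same level; the level and the medium stay the same throughout: B3LYP-D3(BJ)/def2-SVP, in the gas phase; a barrier means, for both members, the height above the reactant at its lowest located minimum; no lower barrier is named where the two lie within 1.0 kcal/mol; zero-point-corrected means that the zero-point energy of the harmonic vibrations is added to the electronic energy.

In electronic energy one finds a barrier of 45.4 kcal/mol for the 2-fluorophenyl member and of 48.4 kcal/mol for the propyl member: the 2-fluorophenyl member has the lower barrier, by 3.0 kcal/mol.

The 2-fluorophenyl member comes to a barrier of 42.1 kcal/mol in the zero-point-corrected energy, the propyl member to one of 44.9 kcal/mol: the two lie 2.8 kcal/mol apart, and the 2-fluorophenyl member has the lower barrier.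

Between electronic energy and the zero-point-corrected energy the two barriers move by -3.3 kcal/mol (the 2-fluorophenyl member) and -3.5 kcal/mol (the propyl member); the propyl member's barrier less the 2-fluorophenyl member's makes a gap of +3.0 kcal/mol before the change and of +2.8 kcal/mol after, a move of 0.2 kcal/mol.

For the 202 pairs counted in this class, which 139 reactions make up, the same change of the kind of energy moves a barrier by 3.4 kcal/mol in the median and a pair's gap by 0.1 kcal/mol, sizes without sign; eight of ten gaps move by 0.2 kcal/mol or less; 139 of the pairs have a gap that is called in electronic energy: in the zero-point-corrected energy the order is kept in 138 of these, turned round in none and too close to call in 1; the count takes in this pair too.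

When a further pair of the class is taken up, the gap in electronic energy stands for the gap in the zero-point-corrected energy, give or take 0.2 kcal/mol in eight cases of ten; a single barrier is another matter: its median move, 3.4 kcal/mol, is at least twice the gap's, 0.1 kcal/mol; the 0.2 kcal/mol comes from the spread of the gaps' moves and says nothing of the error of the harmonic treatment.

Worked on this pair: a move of 0.2 kcal/mol, within the allowance of 0.2 kcal/mol; the order of the two holds, with the 2-fluorophenyl member the lower in electronic energy as in the zero-point-corrected energy.

How often such an estimate holds was counted on some computed cases of the class; for further cases it may hold less often.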